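`Cl[C:6]#[N+:3][O-:5].O=C1C=C(Br)C(=O)[CH:1]=[CH:8]1`

Student: When the chloro nitrile oxide adds across the unsubstituted double bond of bromobenzoquinone, how does the new ring actually close along the path?

Tutor: Begin with the bonds. C6-C1 forms and O5-C8 forms; those are the two new bonds. Nothing is broken outright. In the drawn structures C6-N3 drops to a double bond, and C1-C8 drops to a single bond.

Now the molecules themselves. One reactant is `Cl[C:6]#[N+:3][O-:5]`, a chain in which the chlorine sits on C6, C6 is joined to N3, and N3 carries the formally negative O5 while bearing a formal positive charge itself. The other reactant is `O=C1C=C(Br)C(=O)[CH:1]=[CH:8]1`, a six-membered ring with two carbonyl groups. One of its ring double bonds bears the bromine; the other is C1-C8, where each carbon carries one hydrogen. The product is `O=C1C=C(Br)C(=O)[C@H:1]2[C:6](Cl)=[N:3][O:5][C@@H:8]12`. In it C6, N3 and O5 are tied to C1 and C8, so a five-membered ring is fused onto the six-membered one. The bromine-bearing double bond is drawn unchanged on both sides.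

That leaves several open questions. Where on the path does the transition state lie? Does the path have one stage or several? How high is the climb? And where do the two new bonds stand at given points on the way?

Two conventions are needed to follow the atoms. On the bonds, bond orders are Wiberg bond orders in the IAO basis. On the energies, what follows is electronic energy at B3LYP-D3(BJ)/def2-SVP in the gas phase wherever nothing else is named, with each barrier counted from the complex of the two partners.

Start at the reactant end and look at the two gaps, from C6 to C1 and from O5 to C8. In the calculation, at 25% of the stretch of the path in which the bonds change the electronic energy at B3LYP-D3(BJ)/def2-SVP in the gas phase is 9.2 kcal/mol above the complex of the two partners, with C6-C1 at 2.34 Å (bond order 0.18), O5-C8 at 2.39 Å (0.15).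

Next, the top of the profile. The reacting atoms form a ring of five atoms there, and the transition state comes at 33% of the stretch of the path in which the bonds change. Judged by how far the bond changes have come, the transition state is early. As for the shape of the profile, the path runs in one stage.

How high is that top? The computed profile has a 9.7 kcal/mol barrier in electronic energy above the complex of the two partners at B3LYP-D3(BJ)/def2-SVP in the gas phase. On the same geometries, the second method yields a 12.4 kcal/mol barrier in electronic energy above the complex of the two partners at ωB97M-V/def2-TZVP//B3LYP-D3(BJ)/def2-SVP in the gas phase.

Beyond the top, ask of each new bond where its change reaches the midpoint. For the carbon-carbon bond, C6-C1 is half changed at 49% of the stretch of the path in which the bonds change. For the carbon-oxygen bond, O5-C8 is half changed at 58% of that stretch.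

Finally move on toward the product end and look once again at the same two distances, their bond orders, and the energy. There, at 74% of the stretch of the path in which the bonds change the electronic energy at B3LYP-D3(BJ)/def2-SVP in the gas phase is 9.8 kcal/mol below the complex of the two partners, with C6-C1 at 1.72 Å (bond order 0.80), O5-C8 at 1.93 Å (0.61).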